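Let me read what is drawn: `c1c(cc(C#N)[c:2]([O-:1])c1C)C(N1CC=CC1)=O.C[CH2:4][Br:8]>>C1CN(CC=1)C(=O)c1cc([c:2]([O:1][CH2:4]C)c(c1)C)C#N.[Br-:8]`. O1 carries the negative charge and sits on ring carbon C2. One ring neighbour of C2 bears a methyl group, the other a cyano group. Para to C2 stands a carbonyl group. Its nitrogen closes a five-membered ring with one carbon-carbon double bond. In the bromoethane, C4 is a methylene carbon bearing a methyl group and Br8. O1-C4 forms and C4-Br8 breaks.

As drawn, the step is a substitution of halide by an aryloxide.

Now I ask. How high is the barrier of this step? How does that height shift with the kind of energy? From where do I count it?

I need an energy now, and I fix the terms for it: barriers start from the isolated molecules, as gas-phase electronic energy, if nothing else is said. Both energies and geometries were taken from OrbMol v2, which is a neural network potential.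

I begin with the bare electronic energy. This step carries a barrier that comes to 8.6 kcal/mol in electronic energy above the separate molecules. One initial conformer stands behind the barrier.

Next I move to free energy. The treatment of low modes after Grimme gives each vibration an entropy between that of a harmonic oscillator and that of a free rotor, closer to the rotor the softer the vibration, while zero-point energy and enthalpy stay harmonic. On the scale of free energy (298 K, 1 atm, low modes treated after Grimme), the barrier counted from the separated molecules stands 12.8 kcal/mol higher than in electronic energy. The step then carries a barrier that comes to 21.4 kcal/mol in free energy above the separated molecules.

Now the count itself. I have one saddle point and two zeros to measure it from. Electronic energy again: I write down a barrier that comes to 19.2 kcal/mol in electronic energy above the partners' complex. From the partners' complex the electronic barrier is 10.6 kcal/mol higher than from the isolated molecules. In free energy I write down a barrier that comes to 19.9 kcal/mol in free energy above the complex of the two partners. The potential approximates ωB97M-V in def2-TZVPD.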